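At the reactant end of the path, before any bond has started to change, the reacting system is a single open-chain molecule, and the whole step is drawn as `CO[C:9](=[CH2:5])/[CH:4]=[CH:2]/COC/[CH:8]=[CH:3]/C(F)(F)F>>CO[C:9]1=[CH:4][C@@H:2]2COC[C@@H:8]2[C@@H:3](C(F)(F)F)[CH2:5]1`. The step drawn here, read from left to right, is an intramolecular Diels-Alder reaction.

In `[CH2:5]=[C:9](/[CH:4]=[CH:2]/COC/[CH:8]=[CH:3]/C(F)(F)F)OC` the four carbon atoms of the diene are C5, C9, C4 and C2, with double bonds between C5 and C9 and between C4 and C2, and a single bond between C9 and C4. The other reacting unit is the alkene of C8 and C3, joined by a double bond. A chain of three atoms links the two units: a methylene group on C2, an ether oxygen, and a methylene group on C8. Both units therefore belong to one molecule.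

The groups at the reacting atoms differ from end to end. C5 is a methylene end with two hydrogens. C9, next to it, bears the methoxy group through its oxygen. C4 carries one hydrogen, and C2 carries one hydrogen and the linking chain. On the alkene, C8 carries one hydrogen and the other end of the chain, while C3 carries one hydrogen and the trifluoromethyl group.

Two new bonds are needed. C5-C3 forms, joining the methylene end to the carbon with the trifluoromethyl group. C2-C8 forms, joining the two carbons that hold the linking chain. Within the old framework, C5-C9 drops to a single bond, C4-C2 drops to a single bond, and C3-C8 drops to a single bond, while C9-C4 rises to a double bond. No bond breaks.

The product `CO[C:9]1=[CH:4][C@@H:2]2COC[C@@H:8]2[C@@H:3](C(F)(F)F)[CH2:5]1` has two fused rings. One is a ring of six carbon atoms: C9, C4, C2, C8, C3 and C5. The other is a five-membered ring of C2, a methylene group, the oxygen, a methylene group and C8. The methoxy group remains on C9, which now has its double bond to C4. The trifluoromethyl group remains on C3, beside the ring methylene C5. C2, C8 and C3 are stereocentres in the product as drawn.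

Energies are electronic, at B3LYP-D3(BJ)/def2-SVP in the gas phase, counted from the minimum at the reactant end of the path; how far a bond has come means the share made of its change in Wiberg bond order between the path's two ends. 19.3 kcal/mol up to the saddle point, -37.4 kcal/mol from end to end of the path. At the saddle point C5-C3 measures 2.24 Å (bond order 0.37) and C2-C8 measures 2.24 Å (bond order 0.33). There the two forming bonds have come 36% of their way on the mean; in its class, 166 steps computed alike, the median is 35% and eight of ten lie between 33% and 38%: this step lies inside that span. Of these steps the half with a reaction energy of -36.3 kcal/mol or under has its saddle points at a median of 34%, the other half at 37%: in this class the bonds have come less far at the saddle points of the more downhill steps; this step is of the more downhill half. Three classes, computed alike and ordered by their median reaction energies, each with that median and, behind it, the median of how far the bonds have come at its saddle points: this step's class, 166 steps: -36.3 kcal/mol, 35%; a ring closure of an alpha-diazoimine to a 1,2,3-triazole, 54 steps: -22.4 kcal/mol, 20%; a Nazarov cyclisation, 34 steps: -2.8 kcal/mol, 45%. A next step of this step's class has 3 points to allow for around the class's median: eight of ten or more of its steps keep within that; less far the more downhill that next step is.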